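The reactant `Clc1ccccc1C1([S@@H+:2][SiH2-:8])CC1` is built around a sulfur atom, S2, that bears a formal positive charge and has three neighbours: the silicon atom Si8, the hydrogen H2 and a ring carbon. Si8 bears a formal negative charge and carries two further hydrogens besides its bond to S2. The carbon ring has three members. The ring carbon that holds the sulfur also holds a phenyl ring, with a chlorine atom in the ortho position. The step as drawn is `Clc1ccccc1C1([S@@H+:2][SiH2-:8])CC1>>Clc1ccccc1C1([S:2][SiH3:8])CC1`. As drawn, from left to right, this step is a shift of a hydrogen from sulfur to silicon in the Lewis adduct of a silylene with a single thiol molecule, the second half of the insertion into the S-H bond, computed in the gas phase. Comparing the two sides, Si8-H2 forms and S2-H2 breaks. H2 is the one atom that changes its partner. The formal charges drawn on S2 and Si8 are gone on the right, where S2 has two neighbours and Si8 carries three hydrogens. The chlorophenyl group and the three-membered ring are drawn alike on both sides, and the product is `[SiH3]SC1(c2ccccc2Cl)CC1`.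

The path itself comes from the calculation: the level is B3LYP-D3(BJ)/def2-SVP in the gas phase, the energies are given in electronic energy and a barrier is counted from the minimum at the reactant end of the path, unless something else is named. By bond order is meant the Wiberg bond order in the IAO basis. The atoms to look at are H2 and its two partners, S2 and Si8: the point at 1% of the stretch of the path in which the bonds change has an electronic energy at B3LYP-D3(BJ)/def2-SVP in the gas phase of 11.8 kcal/mol above the minimum at the reactant end of the path, with 2.34 Å for Si8-H2 (bond order 0.05), 1.36 Å for S2-H2 (0.91). With H2 bound to S2 on the left and to Si8 on the right, where does the transition state lie? The transition state lies at 62% of the stretch of the path in which the bonds change. What lengths and bond orders do Si8-H2 and S2-H2 have at that transition state? The point at 62% of the stretch of the path in which the bonds change has an electronic energy at B3LYP-D3(BJ)/def2-SVP in the gas phase of 15.4 kcal/mol above the minimum at the reactant end of the path, with 1.65 Å for Si8-H2 (bond order 0.54), 1.63 Å for S2-H2 (0.42). How high is the transition state? The climb comes out as a barrier of 15.4 kcal/mol above the minimum at the reactant end of the path, in electronic energy at B3LYP-D3(BJ)/def2-SVP in the gas phase. Beside it stands a barrier of 20.6 kcal/mol above the minimum at the reactant end of the path, in electronic energy at ωB97M-V/def2-TZVP//B3LYP-D3(BJ)/def2-SVP in the gas phase. How far have the two bonds gone through their change at this saddle point? The two forming and breaking bonds have made 58% of their change in bond order at the transition state, on average: by that measure (under 40% early, over 60% late) it is central; where it lies on the way, in per cent of the stretch, is another measure. The path runs in one stage. The same two bonds, Si8-H2 and S2-H2, are the ones to read again: the point at 91% of the stretch of the path in which the bonds change has an electronic energy at B3LYP-D3(BJ)/def2-SVP in the gas phase of 10.5 kcal/mol above the minimum at the reactant end of the path, with 1.51 Å for Si8-H2 (bond order 0.84), 1.99 Å for S2-H2 (0.13). From the point at 91% of that stretch the energy has 54.7 kcal/mol yet to fall to the minimum at the product end of the path. The calculation gives a reaction energy of -44.2 kcal/mol between the minima at the two ends of the path, in electronic energy at B3LYP-D3(BJ)/def2-SVP in the gas phase.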